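`C[C:6](=O)[N:5](O)[CH:3]=O`

Let us start today with a ring of four atoms: C3, N5, C6 and H3. You find them in `C[C:6](=O)[N:5](O)[CH:3]=O`, where the nitrogen N5 carries a hydroxyl group and two acyl groups. One is the formyl group, whose carbon C3 holds H3. The other is the acetyl group, whose carbonyl carbon is C6. The products are `C[CH:6]=O` and `O=[C:3]=[N:5]O`.

What has to happen? Read it off the drawings. H3 leaves the formyl carbon, and C3-H3 breaks. The hydrogen ends up on the acetyl carbon, and C6-H3 forms. The acetyl group lets go of the nitrogen, and N5-C6 breaks. N5-C3 rises to a double bond in the drawn product. Walk round these bonds and you have closed the ring of four.

Three questions stay open. How high is the climb? Where on the path does the transition state lie? And how do the three bonds stand relative to one another when you get there?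

Two conventions come in here, and then we walk. For the energies, barriers are counted from the minimum at the reactant end of the path; unless something else is named they are given in electronic energy, in the gas phase, at B3LYP-D3(BJ)/def2-SVP. For the bonds, bond orders are Wiberg bond orders in the IAO basis.

Now take a point of the path near the reactant end and look at how close H3 stands to C6, and at what the acetyl carbon still has of its link to nitrogen. The calculation gives that at 25% of the stretch of the path in which the bonds change the electronic energy at B3LYP-D3(BJ)/def2-SVP in the gas phase is 35.9 kcal/mol above the minimum at the reactant end of the path, with C6-H3 at 2.18 Å (bond order 0.01), C3-H3 at 1.12 Å (0.87), N5-C6 at 1.61 Å (0.80).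

Where is the top? According to the calculation, the transition state comes at 73% of the stretch of the path in which the bonds change. How does that place look if you go by the bonds themselves? Here judged by how far the bond changes have come, the transition state is central.

And the bonds against one another at that top? The calculation finds that N5-C6 is further along than C6-H3 at the transition state. Likewise, at the transition state, N5-C6 is further along than C3-H3. Does the path pause anywhere between the two ends? The calculation answers that the path runs in one stage.

How high is the top, then? For the path itself the calculation gives a 73.7 kcal/mol barrier in electronic energy above the minimum at the reactant end of the path at B3LYP-D3(BJ)/def2-SVP in the gas phase. With the energy taken again on the same geometry, it gives a 77.6 kcal/mol barrier in electronic energy above the minimum at the reactant end of the path at ωB97M-V/def2-TZVP//B3LYP-D3(BJ)/def2-SVP in the gas phase.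

One more stop, just on the product side of the summit. Keep your eye on H3 between its two carbons, and on the distance from N5 to C6. The calculation shows that at 76% of the stretch of the path in which the bonds change the electronic energy at B3LYP-D3(BJ)/def2-SVP in the gas phase is 73.2 kcal/mol above the minimum at the reactant end of the path, with C6-H3 at 1.29 Å (bond order 0.54), C3-H3 at 1.46 Å (0.31), N5-C6 at 2.06 Å (0.26).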